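`C=[C:4]1[C-:10]=[NH+:5]C(=O)[CH:2]1N>>C=[C:4]=[C:10]1[NH:5]C(=O)[CH:2]1N` is the first reaction, `C[C@:9]12C[C@H:7]1C(=O)O2>>C[C@H:9]1C[C+:7]=C([O-])O1` the second reaction. Do two such barriers keep their order and their distance from each other on the way from electronic energy to free energy?

The reactant of the first reaction, `C=[C:4]1[C-:10]=[NH+:5]C(=O)[CH:2]1N`, is a ring of five atoms. Around the ring stand C4, C10, N5, a carbonyl carbon and C2. C4 carries a methylene group through a double bond that points out of the ring. C10 carries a formal negative charge and is drawn with a double bond to N5, which holds one hydrogen and a formal positive charge. N5 is also bonded to the carbonyl carbon, and the two make up an amide unit. C2 bears one hydrogen and an amino group and links the carbonyl carbon to C4. Four bonds change. C2-C4 breaks and C2-C10 forms: C2, with its hydrogen, its amino group and its bond to the carbonyl carbon, moves from C4 to the neighbouring C10. N5-C10 drops to a single bond, and C10-C4 rises to a double bond. The product, `C=[C:4]=[C:10]1[NH:5]C(=O)[CH:2]1N`, is a ring of four atoms. It consists of C10, N5, the carbonyl carbon and C2. C4 has left the ring and now stands between the methylene carbon and C10, with a double bond to each, an allene unit attached to the ring at C10. Both formal charges are gone, and N5 keeps its hydrogen. At the transition state C2, C4 and C10 form a ring of three atoms, and the bond N5-C10, which drops to a single bond, lies outside it.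

The reactant of the second reaction, `C[C@:9]12C[C@H:7]1C(=O)O2`, holds two rings that share one bond: a ring of three carbons and a ring of four atoms. The shared bond is C9-C7, and it breaks in this reaction. A methylene group completes the ring of carbons. A carbonyl carbon on C7 and an oxygen on C9 complete the other ring, a lactone unit. C9 also carries a methyl group, and C7 carries H7. Three bonds change, and they connect the three named atoms: C9-C7 breaks, C7-H7 breaks, and C9-H7 forms. H7 moves from C7 to the neighbouring C9 while the bond between these two carbons opens. The product, `C[C@H:9]1C[C+:7]=C([O-])O1`, is a single ring of five atoms. Its members are C9, the methylene carbon, C7, the former carbonyl carbon and the ring oxygen. C9 now bears the methyl group and the former H7. C7 carries a formal positive charge and is drawn with a double bond to the former carbonyl carbon, whose outer oxygen is now singly bonded and carries a formal negative charge. At the transition state C9, C7 and H7 form a ring of three atoms.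

Side by side, the drawings have several things in common. Each molecule holds a carbonyl group inside a ring, next to a ring atom other than carbon. Each reaction shifts one atom from a carbon to the adjacent carbon. The drawings also differ in several places. The first reaction starts from a structure drawn with two formal charges and ends at one drawn with none; the second reaction goes the opposite way. The first reaction turns a ring of five atoms into a ring of four; the second reaction turns two fused rings into one ring of five. The migrating atom is a carbon with its substituents in the first reaction and a hydrogen in the second reaction. Nitrogen, the amino group and the allene unit appear in the first reaction alone, the methyl group and the ring oxygen in the second reaction alone. In the second reaction a hydrogen is among the atoms whose bonds form or break, in the first reaction none is; both start from one molecule and end as one.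

All barriers here stand at ωB97M-V/def2-TZVP on geometries from B3LYP-D3(BJ)/def2-SVP in the gas phase; each barrier is counted from the minimum at the reactant end of the path. Temperature 298.15 K; zero-point and thermal terms from the frequencies at B3LYP-D3(BJ)/def2-SVP. For the first reaction, in kcal/mol: 60.2 in electronic energy, 57.3 with zero-point energy, 57.7 as an enthalpy, 57.0 as a free energy (harmonic, 1 atm), 56.9 as a free energy (low modes after Grimme, 1 M). For the second reaction, in kcal/mol: 65.0 in electronic energy, 62.8 with zero-point energy, 62.6 as an enthalpy, 62.9 as a free energy (harmonic, 1 atm), 62.9 as a free energy (low modes after Grimme, 1 M).

What does the zero-point energy do to each barrier? In the calculation, adding zero-point energy moves the first reaction's barrier by -2.9 kcal/mol and the second reaction's by -2.2 kcal/mol: the first reaction's step is the lower by 0.7 kcal/mol. The next step to ask about is the one from enthalpy to free energy. Going from enthalpy to free energy (harmonic, 1 atm) moves the second reaction's barrier by +0.3 kcal/mol and the first reaction's by -0.7 kcal/mol: the second reaction's step is the higher by 1.0 kcal/mol. How do the two zero-point steps stand among other computed reactions of their kinds? Among the 4,051 computed reactions from one molecule with no hydrogen among the atoms whose bonds form or break the zero-point step has a median of -1.8 kcal/mol and its first and last tenth at -3.3 kcal/mol and -0.8 kcal/mol: the first reaction's, -2.9 kcal/mol, lies between these two tenths. The second reaction's zero-point step, -2.2 kcal/mol, lies above the last tenth of the 2,900 computed reactions from one molecule with a hydrogen among the atoms whose bonds form or break: median -3.7 kcal/mol, first and last tenth -5.5 kcal/mol and -2.6 kcal/mol. The fifth kind of energy comes with another standard state. From 1 atm to 1 M neither free-energy barrier moves: in each reaction one species becomes one saddle point. The opening question can now be taken up: in electronic energy the second reaction's barrier is the higher by 4.8 kcal/mol, in free energy (low modes after Grimme, 1 M) by 6.0 kcal/mol: the gap has grown by 1.2 kcal/mol. There remains the comparison with other computed pairs of one reaction with and one without such a hydrogen: against the run of pairs of this kind, of which 81 in 100 show it, the reaction with a hydrogen among the atoms whose bonds form or break does not have the lower zero-point step.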